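The bonds that have to be made and broken are read off the labelled reaction `C1CC1[CH2:4][OH:7].C[C:3](C(F)(F)F)=[O:6]>>C1CC1[CH:4]=[O:7].C[C@H:3](C(F)(F)F)[OH:6]`: H4-C3 and H7-O6 form, H4-C4 and O7-H7 break. As drawn, from left to right, this step is an uncatalysed transfer of two hydrogens from an alcohol to a carbonyl group.

Six named atoms take part: C4, O7, H4 and H7 from the alcohol, C3 and O6 from the ketone. The alcohol, `[OH:7][CH2:4]C1CC1`, is cyclopropylmethanol, a primary alcohol. Its carbon C4 bears a cyclopropyl group, the oxygen O7, the hydrogen H4 and one further hydrogen, and O7 bears H7. The ketone, `C[C:3](=[O:6])C(F)(F)F`, is trifluoroacetone. Its carbon C3 is double-bonded to O6 and also bears a methyl group and a trifluoromethyl group, and O6 carries no hydrogen. Neither molecule carries a formal charge.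

As drawn, H4 passes from carbon to carbon, from C4 to C3, and H7 passes from oxygen to oxygen, from O7 to O6. In the same step C4-O7 rises to a double bond and C3-O6 drops to a single bond. None of the bonds of the cyclopropyl ring, the methyl group or the trifluoromethyl group stands among those that change.

What is new on the right is an aldehyde, `[O:7]=[CH:4]C1CC1`, with the double bond between C4 and O7, and a secondary alcohol, `C[C@@H:3]([OH:6])C(F)(F)F`, with the former H4 on C3 and the former H7 on O6. C3 now bears four different groups, and this alcohol is drawn with a defined configuration at that centre.

Electronic energies in the gas phase, barriers from the separated molecules; both levels on geometries from B3LYP-D3(BJ)/def2-SVP. 21.3 kcal/mol at B3LYP/def2-SVP, 15.7 kcal/mol at B3LYP-D3(BJ)/def2-SVP: this step's barrier moves by -5.6 kcal/mol between the two. That move has a median of -4.9 kcal/mol in its class (123 steps computed alike) and runs from -6.3 kcal/mol to -3.9 kcal/mol in eight of ten: this step lies inside that span. In eight of ten or more of these steps the class's median, added to the barrier at B3LYP/def2-SVP, gave the barrier at B3LYP-D3(BJ)/def2-SVP to within 1.4 kcal/mol: on a next step of the class computed alike allow for that much. This step's own sum, 16.4 kcal/mol, misses its barrier at B3LYP-D3(BJ)/def2-SVP by 0.7 kcal/mol: within the allowance; taken as it is, the barrier at B3LYP/def2-SVP misses that at B3LYP-D3(BJ)/def2-SVP by 5.6 kcal/mol; this step is itself among the 123 steps counted. This step's barrier is better taken from ωB97M-V/def2-TZVP, which on the same geometries gives 25.5 kcal/mol.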